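The acetyl(methyl)amino member: `CC(=O)N(C)[C:4](=[CH2:1])[N-:9][N+:7]#[C:6]c1ccccc1>>CC(=O)N(C)[C:4]1=[N:9][N:7]=[C:6](c2ccccc2)[CH2:1]1`. The 3-pyridyl member: `c1ccc([C:6]#[N+:7][N-:9][C:4](c2cccnc2)=[CH2:1])cc1>>c1ccc([C:6]2=[N:7][N:9]=[C:4](c3cccnc3)[CH2:1]2)cc1`. Taken from left to right as drawn, the one reaction is a 1,5-electrocyclisation of an N-vinyl nitrile imine and so is the other.

The single change between the two structures is the group on C4: an acetyl(methyl)amino group, attached through its nitrogen, in the acetyl(methyl)amino member, and a 3-pyridyl group, attached through a ring carbon, in the 3-pyridyl member. Each left-hand side is an open chain, an N-vinyl nitrile imine with a phenyl group on C6. C6 is triply bonded to N7, which bears a positive formal charge; N9 bears a negative formal charge and is joined to C4, and C4 is doubly bonded to the terminal methylene carbon C1. Each right-hand side holds a new five-membered ring and carries no formal charges. The atoms of that ring are C6, N7, N9, C4 and C1, in this sequence. The new bond is C6-C1, a single bond that closes the ring between the two ends of the chain. N9-C4 rises to a double bond, and C4-C1 drops to a single bond. C6-N7, triple on the left-hand side, stands as a double bond on the right-hand side. No pair of atoms bonded on the left-hand side is unbonded on the right-hand side. The changed group sits directly on C4 on both sides: on the left-hand side C4 is the inner carbon of the vinyl unit, bonded to N9 and C1, and on the right-hand side it is the ring atom between N9 and C1.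

For both members the reaction energy is taken between the reactant and the product, each at its lowest located minimum, right-hand side less left-hand side; the level B3LYP-D3(BJ)/def2-SVP and the gas phase are common to the four reaction energies; the four numbers rest on the structures optimised at B3LYP-D3(BJ)/def2-SVP, on which the harmonic frequencies are computed at the same level; a difference of 1.0 kcal/mol or less is too close to call; above that, the lower reaction energy is the more negative or less positive one; the conditions behind a free energy are an ideal gas at 1 atm for each molecule, and 298.15 K. Taken in electronic energy, the reaction energy is -43.4 kcal/mol in the acetyl(methyl)amino member's case and -41.9 kcal/mol in the 3-pyridyl member's; the difference comes to 1.5 kcal/mol, and the lower value belongs to the acetyl(methyl)amino member. In free energy the acetyl(methyl)amino member shows a reaction energy of -39.5 kcal/mol, the 3-pyridyl member one of -38.0 kcal/mol; the two differ by 1.5 kcal/mol, with the acetyl(methyl)amino member the lower. On paper, the 3-pyridyl member's reaction forwards and the acetyl(methyl)amino member's backwards add up to an exchange, whose energy is the 3-pyridyl member's reaction energy less the acetyl(methyl)amino member's. From electronic energy to free energy, +3.9 kcal/mol is the shift of the acetyl(methyl)amino member's reaction energy and +3.9 kcal/mol that of the 3-pyridyl member's: the difference stays at +1.5 kcal/mol, the same to the tenth. Within the class (86 counted pairs from 59 reactions), the median sizes are 3.6 kcal/mol for the shift of a reaction energy and 0.3 kcal/mol for the change of a difference; in eight pairs out of ten the change stays at 0.7 kcal/mol or less; ranking is possible in electronic energy for 54 pairs: in free energy the ranking comes out the same in 49, opposite in none, too close to call in 5; that count includes this pair. For a pair of the class that was not counted, the difference in free energy can be put equal to the one in electronic energy, a rule that is off by 0.7 kcal/mol or less eight times out of ten; of the 54 ranked pairs the ranking survives in 49; one reaction energy alone shifts by 3.6 kcal/mol in the median, at least double the 0.3 kcal/mol of a difference; the accuracy of the harmonic treatment is not what these counts test. The rule holds exactly here: the difference is the same to the tenth at both settings; the ranking is the same both times: the acetyl(methyl)amino member lies lower in electronic energy and in free energy.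

How often such an estimate holds was counted on some computed cases of the class; for further cases it may hold less often.

The electronic reaction energies are better taken from ωB97M-V/def2-TZVP, which on the same geometries gives -53.7 kcal/mol for the acetyl(methyl)amino member and -52.4 kcal/mol for the 3-pyridyl member.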